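`[CH:3]#[N+:1][NH-:6].CCO[CH:2]=[C:7](C)C`

Start with the groups on the reacting atoms. C3 of the first partner bears one hydrogen and a triple bond to N1, which carries a formal positive charge. N6, next to N1, bears one hydrogen and a formal negative charge. On the second partner, C2 bears an ethoxy group and C7 bears two methyl groups, with a double bond between them. Here is the step as drawn: `[CH:3]#[N+:1][NH-:6].CCO[CH:2]=[C:7](C)C>>CCO[C@@H:2]1[CH:3]=[N:1][NH:6][C:7]1(C)C`.

The step drawn here, read from left to right, is a 1,3-dipolar cycloaddition of a nitrile imine to an alkene.

What has to change? Two bonds form, C3-C2 and N6-C7, and C2-C7 drops to a single bond. The product is a ring of five atoms with N1 doubly bonded to C3.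

What would you expect from the structures alone? The forecaster reasoned that the ethoxy group pushed electron density into the double bond and that nucleophilic character gathered at C7. It thought that C3 was the electrophilic end of the dipole. The forecaster argued that joining C3 to C2 would raise the barrier because the two polarities would be poorly matched. N6 would also have to reach C7 with its two methyl groups, and that should add to the climb. The forecaster judged the dipole very reactive and the alkene a good partner. The forecaster expected the reaction energy to be strongly downhill because two pi bonds would give way to two new single bonds and a ring would close. The loss of conjugation between oxygen and the double bond would take a bit back, and the two methyl groups on C7 would do the same.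

Now for the calculation. The level is ωB97M-V/def2-TZVP//B3LYP-D3(BJ)/def2-SVP in the gas phase, the energies are given in electronic energy and a barrier is counted from the separated molecules, unless something else is named.

How high is the wall, then? The calculation arrives at a 12.6 kcal/mol barrier at ωB97M-V/def2-TZVP//B3LYP-D3(BJ)/def2-SVP in the gas phase, in electronic energy, above the separated molecules. The blind forecast of 13.0 kcal/mol for the barrier in electronic energy above the separated molecules at ωB97M-V/def2-TZVP//B3LYP-D3(BJ)/def2-SVP in the gas phase turned out 0.4 kcal/mol too high, which counts as a hit.

But where do you start counting? The two partners also form a complex at the start of the path, and that offers a second zero. Taken from there, the saddle point carries an 18.0 kcal/mol barrier at ωB97M-V/def2-TZVP//B3LYP-D3(BJ)/def2-SVP in the gas phase, in electronic energy, above the complex of the two partners.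

How far apart do the two zeros lie? Counted from the complex of the two partners the barrier in electronic energy at B3LYP-D3(BJ)/def2-SVP in the gas phase is 7.7 kcal/mol higher than counted from the separated molecules. One caution: in a basis of this size each partner borrows the other's basis functions once the two are close, which lowers the complex and the transition state by a few kcal/mol against the separated molecules (basis-set superposition).

Next, keep the structures and change the method. One set of structures, the saddle point and the minima on both sides as optimised at B3LYP-D3(BJ)/def2-SVP, gives a barrier in electronic energy above the separated molecules in the gas phase of 8.6 kcal/mol at B3LYP-D3(BJ)/def2-SVP, 11.1 kcal/mol at M06-2X/6-311+G(d,p), 10.3 kcal/mol at M06-2X/6-31G(d), 10.6 kcal/mol at PBE0-D3(BJ)/def2-TZVP and 12.6 kcal/mol at ωB97M-V/def2-TZVP. Measured against the level of the geometry, in electronic energy in the gas phase, the change from B3LYP-D3(BJ)/def2-SVP to M06-2X/6-31G(d)//B3LYP-D3(BJ)/def2-SVP raises the barrier, counted from the separated molecules, by 1.7 kcal/mol, and in electronic energy in the gas phase, the change from B3LYP-D3(BJ)/def2-SVP to M06-2X/6-311+G(d,p)//B3LYP-D3(BJ)/def2-SVP raises the barrier, counted from the separated molecules, by 2.5 kcal/mol. Then the third method: in electronic energy in the gas phase, the change from B3LYP-D3(BJ)/def2-SVP to PBE0-D3(BJ)/def2-TZVP//B3LYP-D3(BJ)/def2-SVP raises the barrier, counted from the separated molecules, by 2.0 kcal/mol.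

What happens once a continuum surrounds the molecules? The barrier, counted from the separated molecules, rises by 2.9 kcal/mol on the way from the gas phase into a conductor-like polarizable continuum model of acetonitrile, at B3LYP-D3(BJ)/def2-SVP, in electronic energy, and the barrier, counted from the separated molecules, rises by 2.0 kcal/mol on the way from the gas phase into the SMD (solvation model based on density) continuum model of acetonitrile, at B3LYP-D3(BJ)/def2-SVP, in electronic energy. Then the other solvent: the barrier, counted from the separated molecules, rises by 1.6 kcal/mol on the way from the gas phase into a conductor-like polarizable continuum model of toluene, at B3LYP-D3(BJ)/def2-SVP, in electronic energy, and the barrier, counted from the separated molecules, moves by 0.7 kcal/mol on the way from the gas phase into the SMD (solvation model based on density) continuum model of toluene, at B3LYP-D3(BJ)/def2-SVP, in electronic energy: the two values count as about the same.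

Where does the step lead? The step shows a reaction energy of -59.3 kcal/mol at ωB97M-V/def2-TZVP//B3LYP-D3(BJ)/def2-SVP in the gas phase, in electronic energy, between the minima at the two ends of the path. It also shows a reaction energy of -50.7 kcal/mol at B3LYP-D3(BJ)/def2-SVP in the gas phase, in electronic energy, between the minima at the two ends of the path. The calculation adds a reaction energy of -65.9 kcal/mol at ωB97M-V/def2-TZVP//B3LYP-D3(BJ)/def2-SVP in the gas phase, in electronic energy, between the separate, relaxed molecules of the two sides. The blind forecast of -48.0 kcal/mol for the reaction energy in electronic energy between the separate, relaxed molecules of the two sides at ωB97M-V/def2-TZVP//B3LYP-D3(BJ)/def2-SVP in the gas phase turned out 17.9 kcal/mol too high.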